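`Cc1nc(Nc2ccc(F)cc2)nc2c1[C:1](=[O:2])CC(C)(C)C2.[RuH:3]<-1<-2<-3<-4<-5<-6([N](CC[NH2:6]6)S(=O)(C)=O)<-[cH]6[c]5(C)[cH]4[c]3([cH]1[c]26C)C`

Start with the groups next to the metal. Ruthenium Ru3 carries the hydride H3, and the amine nitrogen N6 on the same metal carries the proton H6 and one further hydrogen. A sulfonamide nitrogen also sits on Ru3, an ethylene bridge links it to N6, and the two nitrogens form a chelate ring with the metal. An aromatic ring holds Ru3 side-on through its ring carbons.

Here is the step: `Cc1nc(Nc2ccc(F)cc2)nc2c1[C:1](=[O:2])CC(C)(C)C2.[RuH:3]<-1<-2<-3<-4<-5<-6([N](CC[NH2:6]6)S(=O)(C)=O)<-[cH]6[c]5(C)[cH]4[c]3([cH]1[c]26C)C>>Cc1nc(Nc2ccc(F)cc2)nc2c1[C@H:1]([OH:2])CC(C)(C)C2.[Ru:3]1<-2<-3<-4<-5<-6([N](CC[NH:6]1)S(=O)(C)=O)<-[c]1(C)[cH]6[c]2(C)[cH]5[c]3([cH]14)C`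

A neural network potential named OrbMol v2 produced both energies and geometries. The ligands of Ru3 at the start include mesitylene and a mesylated ethylenediamine.

Now turn to the partner. Neither C1 nor O2 carries a hydrogen yet. This is a ketone, with C1 double-bonded to O2, and C1 sits in a carbocycle that also holds a gem-dimethyl carbon. That carbocycle is fused to a pyrimidine, which bears a methyl group and a fluoroanilino group.

What is going on between these partners? What happens here is the reduction of a carbonyl group by a ruthenium hydride and the amine bound beside it. Which atoms take part? In the drawing C1-H3 and O2-H6 form, and Ru3-H3 and N6-H6 break.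

Read the product off the drawing as well. C1 is now an alcohol carbon and a stereocentre, with the former H3 on it and the former H6 on O2. Ru3 keeps its ring ligand and both nitrogens, and N6 keeps its other hydrogen.

The drawing leaves questions. How do the partners lie? At the start and at the end the two drawn molecules form a single complex. Which way do they meet? The aromatic ring on C1 faces the ring ligand of Ru3, and the opposite arrangement was not computed. Does anything stop the hydrogens on their way? A stop on the way, at an ion pair in which only the hydride has moved, is not ruled out by this method, and it would mean a second saddle point.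

What about the shape at the outset and at the finish? No bond lengths are given for the start and the end, as too few were checked.

Now follow the moving hydrogens. At the top C1-H3 is 1.26 Å, while Ru3-H3 is 1.90 Å at the top. At the top N6-H6 measures 1.19 Å, and O2-H6 reads 1.30 Å at the top. At the transition state the hydride lies nearer to carbon than to the metal but still bridges both, and the proton is on the move. What happens around them? At the top O2-C1 is 1.33 Å, and Ru3-N6 measures 2.08 Å at the top. The angle Ru3-H3-C1 is 150° at the top, and the angle N6-H6-O2 measures 168° at the top.

What does the climb cost? OrbMol v2 imitates ωB97M-V/def2-TZVPD, and a small network trained at this level on like steps corrected its electronic energies. The electronic energies contain no zero-point energy, while a hydrogen moves in this step. Counting starts at the starting form, in gas-phase electronic energy. This step has a 27.8 kcal/mol barrier. A single conformer and arrangement of the partners was followed, and a lower one may exist. The second minimum sits 14.2 kcal/mol above the first, which leaves 13.6 kcal/mol for the reverse step.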